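The reactant `CC(=O)[C@H:9]([CH:4]=[CH2:3])[O:6][C:8](N(C)C)=[CH2:2]` carries its substituents at two positions of the reacting chain. C9 bears an acetyl group and a hydrogen and is joined both to the vinyl unit C4-C3 and to the ether oxygen O6. C8, on the other side of O6, bears a dimethylamino group and the terminal methylene C2. The two methylene ends, C2 and C3, carry nothing but hydrogen.

Going to the product `CC(=O)/[CH:9]=[CH:4]/[CH2:3][CH2:2][C:8](N(C)C)=[O:6]`, C2-C3 forms and O6-C9 breaks. C8-O6 rises to a double bond, which gives the carbonyl of a dimethylamide group, and C9-C4 rises to a double bond next to the acetyl group. C2-C8 drops to a single bond, and C4-C3 drops to a single bond. At the saddle point the reacting atoms form a ring of six atoms in a chair shape. The saddle point and the minima on both sides were optimised at B3LYP-D3(BJ)/def2-SVP in the gas phase; every other level enters as a single point on those structures.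

How high is the barrier at the geometry's own level, and what do the other levels give for the same set of structures? By how much does each of them differ from the level of the optimisation? On the convention, what follows is electronic energy at B3LYP-D3(BJ)/def2-SVP in the gas phase wherever nothing else is named, with each barrier counted from the reactant at its lowest located minimum. For the barriers, keeping the structures of the saddle point and of the minima on both sides as B3LYP-D3(BJ)/def2-SVP gave them, the barrier in electronic energy above the reactant at its lowest located minimum in the gas phase is 18.2 kcal/mol at B3LYP-D3(BJ)/def2-SVP, 17.4 kcal/mol at B3LYP-D3(BJ)/def2-TZVP, 24.3 kcal/mol at M06-2X/6-311+G(d,p), 23.1 kcal/mol at ωB97X-D/6-311+G(d,p) and 24.7 kcal/mol at ωB97X-D/def2-SVP.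

The reaction energies form a separate set. The geometry's own level yields a reaction energy in electronic energy between the separate, relaxed molecules of the two sides at B3LYP-D3(BJ)/def2-SVP in the gas phase that comes to -37.6 kcal/mol. With the other basis set the calculation gives a reaction energy in electronic energy between the separate, relaxed molecules of the two sides at B3LYP-D3(BJ)/def2-TZVP//B3LYP-D3(BJ)/def2-SVP in the gas phase that comes to -36.7 kcal/mol. Next comes a reaction energy in electronic energy between the separate, relaxed molecules of the two sides at M06-2X/6-311+G(d,p)//B3LYP-D3(BJ)/def2-SVP in the gas phase that comes to -34.7 kcal/mol. The fourth level returns a reaction energy in electronic energy between the separate, relaxed molecules of the two sides at ωB97X-D/6-311+G(d,p)//B3LYP-D3(BJ)/def2-SVP in the gas phase that comes to -38.9 kcal/mol, and the fifth a reaction energy in electronic energy between the separate, relaxed molecules of the two sides at ωB97X-D/def2-SVP//B3LYP-D3(BJ)/def2-SVP in the gas phase that comes to -39.1 kcal/mol.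

There remain the shifts of the barrier, taken in the same order of levels. In electronic energy in the gas phase, the change from B3LYP-D3(BJ)/def2-SVP to B3LYP-D3(BJ)/def2-TZVP//B3LYP-D3(BJ)/def2-SVP moves the barrier, counted from the reactant at its lowest located minimum, by 0.8 kcal/mol, which counts as about the same. In electronic energy in the gas phase, the change from B3LYP-D3(BJ)/def2-SVP to M06-2X/6-311+G(d,p)//B3LYP-D3(BJ)/def2-SVP raises the barrier, counted from the reactant at its lowest located minimum, by 6.1 kcal/mol. In electronic energy in the gas phase, the change from B3LYP-D3(BJ)/def2-SVP to ωB97X-D/6-311+G(d,p)//B3LYP-D3(BJ)/def2-SVP raises the barrier, counted from the reactant at its lowest located minimum, by 4.9 kcal/mol. In electronic energy in the gas phase, the change from B3LYP-D3(BJ)/def2-SVP to ωB97X-D/def2-SVP//B3LYP-D3(BJ)/def2-SVP raises the barrier, counted from the reactant at its lowest located minimum, by 6.5 kcal/mol.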